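One bond has to be made and one broken in `C[C:2](=O)[O:8]/[C:9](C)=[CH:7]\[C:5](C)=[N:1]\CC#N>>C[C:2](=O)[N:1](CC#N)/[C:5](C)=[CH:7]\[C:9](C)=[O:8]`: N1-C2 forms and O8-C2 breaks. C2 is the carbonyl carbon of the acetyl group, so the acetyl group leaves O8 and ends on N1.

What links the two ends of this transfer? O8 is bonded to C9, C9 carries a methyl group and is double-bonded to C7, C7 is joined to C5, and C5 carries a methyl group and is double-bonded to N1. N1 also bears the cyanomethyl group. O8 and N1 are therefore the ends of a chain of five atoms: O8, C9, C7, C5, N1.

What becomes of that chain? C5-C7 rises to a double bond and C9-O8 rises to a double bond. N1-C5 drops to a single bond and C7-C9 drops to a single bond. The chain still holds two double bonds, now placed differently, and O8 ends as a ketone oxygen on C9.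

What changes at each end and at the carbon in transit? C2 has three partners in each structure: its carbonyl oxygen, its methyl carbon, and O8 on the left or N1 on the right. N1 ends with three single bonds to carbon, to C2, C5 and the methylene carbon. No hydrogen moves: C7 keeps its hydrogen, and the cyano group and the three methyl groups are bystanders.

How high is the saddle point that joins these two structures?

Each number in a solvent rests on single points at the gas-phase geometries, in electronic energy at B3LYP-D3(BJ)/def2-SVP, and is set against the gas phase; the barrier is counted from the minimum at the reactant end of the path; up to 0.5 kcal/mol counts as about the same. The calculation gives the passage of the acetyl group from O8 to N1 a barrier of 2.3 kcal/mol in the gas phase.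

Acetonitrile lowers the barrier by 0.9 kcal/mol in the conductor-like model and lowers it by 0.7 kcal/mol in SMD. C5 and C9 each keep their methyl group in both structures as drawn. Toluene lowers the barrier by 0.4 kcal/mol in the conductor-like model and lowers it by 0.2 kcal/mol in SMD: both count as about the same as in the gas phase. The cyanomethyl group stays on N1 on both sides of the arrow. In the conductor-like model the barrier comes out about the same in acetonitrile and in toluene: 0.5 kcal/mol apart.

By charge is meant the IAO charge. The labelled atoms as drawn are N1, the imine nitrogen; C2, the acetyl carbonyl carbon; O8, the ester oxygen; and C9, C7 and C5, the carbons of the chain: at them N1-C2 forms, O8-C2 breaks, C5-C7 and C9-O8 rise to double bonds, and N1-C5 and C7-C9 drop to single bonds. Signs aside, the labelled atoms bear about as much charge at the transition state as at the reactant end of the path. In every 100 steps computed alike whose labelled atoms bear about as much charge, signs aside, at the transition state, acetonitrile in the conductor-like model lowers the barrier in 51, raises it in 16 and leaves it about the same in 33: this step belongs to the 51 with the lower barrier; in SMD acetonitrile lowers this step's barrier.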